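`C1CC1[N+:8](=[CH2:4])[O-:3].C[C:9](C)=[CH:1]CC#N`

Five atoms make up the ring in which the bonds change: C4, N8 and O3 on one partner, C1 and C9 on the other. Here is the reaction as drawn: `C1CC1[N+:8](=[CH2:4])[O-:3].C[C:9](C)=[CH:1]CC#N>>C[C:9]1(C)[O:3][N:8](C2CC2)[CH2:4][C@@H:1]1CC#N`. As drawn, from left to right, this step is a 1,3-dipolar cycloaddition of a nitrone to an alkene. Now read the two partners atom by atom. In `C1CC1[N+:8](=[CH2:4])[O-:3]`, N8 carries the formal plus charge and O3 the formal minus charge, C4 is a methylene end held to N8 by a double bond, and a cyclopropyl group stands on N8 as well. In `C[C:9](C)=[CH:1]CC#N`, C9 carries two methyl groups and a double bond to C1, and C1 carries one hydrogen and the cyanomethyl group. The chain on C1 ends in the cyano group, which stays as drawn. On the right-hand side, `C[C:9]1(C)[O:3][N:8](C2CC2)[CH2:4][C@@H:1]1CC#N`, C4 is joined to C1 and O3 to C9. Two bonds form, C4-C1 and O3-C9, and these close the ring. C4-N8 drops to a single bond, and C1-C9 drops to a single bond. In the new ring O3 stands between N8 and C9. N8 keeps its cyclopropyl group, C9 its two methyl groups, and C1 its cyanomethyl group. The path in the calculation runs through the endo transition state, with the cyanomethyl group as the reference group. The path has a single stage.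

A drawing shows which atoms end up joined and leaves the energies open. Energies are given in electronic energy at B3LYP-D3(BJ)/def2-SVP in the gas phase and a barrier is counted from the complex of the two partners, unless something else is named. By bond order is meant the Wiberg bond order in the IAO basis, by charge the IAO charge.

The pairs to look at along the path are C4 with C1 and O3 with C9. At 26% of the stretch of the path in which the bonds change, the electronic energy at B3LYP-D3(BJ)/def2-SVP in the gas phase is 13.7 kcal/mol above the complex of the two partners, with C4-C1 at 2.38 Å (bond order 0.17), O3-C9 at 2.36 Å (0.13).

Where does the transition state lie? The transition state comes at 48% of the stretch of the path in which the bonds change. How far have the two forming bonds come by that point? The two forming bonds have made 41% of their change in bond order at the transition state, on average: by that measure (under 40% early, over 60% late) it is central; where it lies on the way, in per cent of the stretch, is another measure. How high does the path climb to get there? The calculation finds a barrier that comes to 18.1 kcal/mol above the complex of the two partners, in electronic energy at B3LYP-D3(BJ)/def2-SVP in the gas phase. Beside it stands a barrier that comes to 21.2 kcal/mol above the complex of the two partners, in electronic energy at ωB97M-V/def2-TZVP//B3LYP-D3(BJ)/def2-SVP in the gas phase.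

Now back to C4-C1 and O3-C9, the bonds that close the ring. At 99% of the stretch of the path in which the bonds change, the electronic energy at B3LYP-D3(BJ)/def2-SVP in the gas phase is 10.3 kcal/mol below the complex of the two partners, with C4-C1 at 1.56 Å (bond order 0.96), O3-C9 at 1.58 Å (0.83). From the point at 99% of that stretch the energy has 5.4 kcal/mol yet to fall to the minimum at the product end of the path. The calculation has a reaction energy of -15.7 kcal/mol between the minima at the two ends of the path, in electronic energy at B3LYP-D3(BJ)/def2-SVP in the gas phase.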